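Student: In `C[CH-:6]/[NH+:7]=[N:5]\O.C[CH3:8]>>C[CH:6]([NH:7][NH:5]O)[CH2:8]C`, what has to happen to C6-C8, N5-H8 and C8-H8, and how high is the barrier of this step?

Tutor: C6-C8 and N5-H8 are the two bonds to make, and C8-H8 is the one bond to break. The steps classed with this one are steps that start from two molecules, taken from a public data set and computed anew; they share one pattern of bonds with it: a carbon-carbon bond forms, a hydrogen-nitrogen bond forms, a carbon-hydrogen bond breaks and a nitrogen-nitrogen double bond becomes a single bond. The class takes in which changing bonds share an atom and leaves out all else in a structure; in size the members go up to 9 non-hydrogen atoms.

Now look at what each molecule brings. One of them is ethane, two carbons joined by a single bond, with no formal charge anywhere. C8 is one of these two carbons, and it carries a methyl group, two further hydrogens and H8. The other molecule is an open chain of five non-hydrogen atoms, neutral overall and drawn with two formal charges on neighbouring atoms. C6 carries a methyl group, one hydrogen and the formal negative charge. Its neighbour N7 carries one hydrogen and the formal positive charge, and it is joined to N5 by the double bond. N5 carries a hydroxy group and has no hydrogen of its own.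

The product, `C[CH:6]([NH:7][NH:5]O)[CH2:8]C`, is a neutral open chain in which both formal charges are gone. C6 now bears an ethyl group, built from C8 and its methyl group, and C8 bears C6 in place of H8. N5 now bears the former H8 beside its hydroxy group.

The two barriers told here count from the separated molecules; in this class two molecules meet at the saddle point; all at B3LYP-D3(BJ)/def2-SVP, geometries and harmonic frequencies too, as ideal gases at 298.15 K and 1 atm each. To the electronic barrier are added the changes in zero-point energy and thermal enthalpy and the entropy term, which is minus the temperature times the change in entropy. In electronic energy the barrier is 45.9 kcal/mol, in free energy 54.6 kcal/mol: this step's correction comes to +8.7 kcal/mol. At the saddle point the two partners travel and tumble as one body; the free motion that is lost shows in the entropy term, +10.9 kcal/mol by itself. 36 steps of the class are counted: their median correction is +9.2 kcal/mol, and four of five run from +8.4 kcal/mol to +10.7 kcal/mol; this step's correction lies inside that range. The rule to carry over: electronic barrier plus 9.2 kcal/mol gives the barrier in free energy, within 1.5 kcal/mol for at least four in five counted steps. Here: 45.9 kcal/mol plus 9.2 kcal/mol makes 55.1 kcal/mol, against 54.6 kcal/mol computed: 0.5 kcal/mol apart, inside the margin.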